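Let us put on the board what the forecaster could see, and what not. It had the two drawn structures, the list of changing bonds, the method and the medium. It had no number from any calculation.

The reactant is `C[C:9](C)([C:7]#N)[C:1]1(C)C[N:4]1C`. C1 and N4 belong to a three-membered ring, and N4 carries a methyl group. C1 is also bonded to C9, which holds two methyl groups and the cyano carbon C7. The product is `C[C:9](C)=[C:1](C)C[N:4](C)[C:7]#N`, an open chain in which the cyano group sits on N4. Between the two drawings C9-C7 breaks, N4-C1 breaks and N4-C7 forms, and C1-C9 rises to a double bond. At the saddle point the reacting atoms C9, C7, N4 and C1 form a ring of four atoms.

Now the reasoning from the structures alone. The forecaster reasoned that the product side should gain from the opening of the small ring, from the new double bond and from placing the cyano group next to the nitrogen lone pair. The forecaster thought that the methyl group on nitrogen would help N4 reach C7, and that the methyl groups on C9 and C1 would ease the departure of the cyano group. The forecaster argued that a four-membered array with a linear nitrile bridging two atoms should be awkward, and that three bonds changing at once should cost energy. It reasoned that the opening of the ring would take something off that cost, and a barrier was guessed on this balance. The forecaster judged that an energy-releasing step with heavy bond reorganisation should have a central transition state. Both bonds to nitrogen were expected to stand near the middle between a bonded and a non-bonded distance.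

We turn to the geometry of the saddle point. The calculation gives C9-C7 at 1.62 Å and N4-C1 at 1.86 Å and N4-C7 at 1.54 Å at the transition state. Of the two bonds to nitrogen, N4-C1 at the transition state, 1.86 Å, is longer than N4-C7, 1.54 Å.

For how far each bond has changed we need a definition: bond orders are Wiberg bond orders in the IAO basis and charges are IAO charges, at B3LYP-D3(BJ)/def2-SVP on the data set's geometries. The calculation gives a C9-C7 bond order of 0.78 at the transition state, an N4-C1 bond order of 0.51 and an N4-C7 bond order of 0.78. The fourth side of the ring shows a C1-C9 bond order of 1.05. On the shares of change: C9-C7 stands at 23% of its change in bond order, and N4-C1 stands at 47% of its change in bond order. For the new bond, N4-C7 stands at 64% of its change in bond order. Across the three, the three forming and breaking bonds have made 45% of their change in bond order on average.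

The charges belong on the board as well. The calculation places a charge of 0.13 e on C7 and a charge of -0.14 e on N4. On the two carbons of the coming double bond it gives a charge of 0.14 e on C1 and a charge of -0.02 e on C9.

Now the energies, and a word on convention: energies are given in electronic energy at B3LYP-D3/TZVP in the gas phase, unless something else is named, and a barrier is counted from the reactant as the data set optimised it on its own. Bond orders and charges are ours, at B3LYP-D3(BJ)/def2-SVP on the geometries of the RGD1 data set; the energies are that set's own, at B3LYP-D3/TZVP; the set assigned the saddle point to this reaction with a trained classifier, and it reports no path followed from it at a DFT level. The data set lists this step in the opposite direction: the side told here as the reactant is the one that it lists as the product, and the barrier told here is counted from the data set's own energies of the saddle point and of that side. The calculation gives a barrier in electronic energy at B3LYP-D3/TZVP in the gas phase (above the reactant as the data set optimised it on its own) that comes to 57.1 kcal/mol. Between the two sides it gives a -8.9 kcal/mol reaction energy in electronic energy at B3LYP-D3/TZVP in the gas phase (between the molecules of the two sides, each as the data set optimised it on its own). For the way back we write down a reverse barrier of 66.0 kcal/mol in electronic energy at B3LYP-D3/TZVP in the gas phase (above the product as the data set optimised it on its own).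

That leaves the verdicts, item by item. On the barrier: the blind forecast of 41.0 kcal/mol for the barrier in electronic energy at B3LYP-D3/TZVP in the gas phase (above the reactant as the data set optimised it on its own) lies 16.1 kcal/mol under the calculated value. On the position of the saddle point: the blind forecast that the transition state would be central holds: this is a central transition state. On the ring bond that opens: the blind forecast of 2.10 Å for N4-C1 at the transition state is 0.24 Å longer than the calculated value. On the new bond to nitrogen: the forecast of 2.02 Å for N4-C7 is 0.48 Å longer than the calculated value.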